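On seeing the two structures, the forecaster thought of a cycloaddition in which a three-nitrogen unit adds across a carbon-carbon double bond to close a ring. What the drawings show is plain enough. Partner A is `C=C[N:1]=[N+:4]=[N-:6]`, which bears N1, N4 and N6, and partner B is `[CH2:8]=[C:2](C)[N+](=O)[O-]`, which bears C2 and C8. In partner A the nitrogen N1 carries the vinyl group and N6 is the free end of the chain. In partner B the carbon C2 carries both the methyl group and the nitro group, while C8 is a methylene end. N1-C8 forms and N6-C2 forms, and the product `C=CN1C[C@](C)([N+](=O)[O-])N=N1` is a five-membered ring.

The forecaster reasoned that the nitro group would make the alkene the acceptor of the pair, and that the filled orbital of the nitrogen chain would interact with the empty orbital of the alkene. It reasoned, mistakenly, that the given pairing of ends would be the electronically weaker orientation; that interaction in fact favours this pairing, which joins the nucleophilic end N1 to the electrophilic carbon C8. The forecaster argued that the vinyl group on N1 would dampen the nitrogen chain as a nucleophile. The carbon that bears two substituents was expected to be the harder one to reach, so the bond to the methylene end should be the tighter of the two at the saddle point. The forecaster judged that partial bonds of such lengths, in a reaction that should release free energy, would make a central transition state. The cost of bringing two molecules together was expected to add to the barrier, which the forecaster pictured as that of an ordinary cycloaddition of this type.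

The geometry comes before the energies. For the bond to the methylene carbon, the optimised saddle point has N1-C8 measuring 2.06 Å at the transition state, against N1-C8 measuring 1.46 Å at the product end of the path. The blind forecast of 2.10 Å for N1-C8 at the transition state is 0.04 Å longer than the calculated value and counts as a hit. The bond to the substituted carbon appears there with N6-C2 measuring 2.23 Å, and the ring ends with N6-C2 measuring 1.49 Å at the product end of the path. For this second distance, the blind forecast of 2.35 Å for N6-C2 at the transition state is 0.12 Å longer than the calculated value and counts as a hit.

How much bonding do these distances carry? For what comes next, the charges are IAO charges and the bond orders are of Wiberg's kind, in the IAO basis, at B3LYP-D3(BJ)/def2-SVP. The analysis assigns an N1-C8 bond order of 0.38 at the transition state and an N6-C2 bond order of 0.29. Within partner B it finds a C8-C2 bond order of 1.49, and within partner A an N4-N6 bond order of 2.15. On the scale from reactants to product, the two forming bonds have made 34% of their change in bond order on average. On the character of the saddle point, the blind forecast that the transition state would be central does not hold: the transition state is early. Charge moves between the partners as well: partner A has given up 0.03 e of charge at the transition state.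

There remains the height of the saddle point. As a convention, what follows is free energy (low modes after Grimme, 1 atm) at ωB97M-V/def2-TZVP on geometries from B3LYP-D3(BJ)/def2-SVP in the gas phase wherever nothing else is named, with each barrier counted from the separated molecules. The ring closure itself comes with a reaction energy in free energy (low modes after Grimme, 1 atm) between the separate, relaxed molecules of the two sides at ωB97M-V/def2-TZVP//B3LYP-D3(BJ)/def2-SVP in the gas phase that comes to -14.4 kcal/mol. The calculation yields a 32.0 kcal/mol barrier in free energy (low modes after Grimme, 1 atm) above the separated molecules at ωB97M-V/def2-TZVP//B3LYP-D3(BJ)/def2-SVP in the gas phase. Set against this figure, the blind forecast of 27.0 kcal/mol for the barrier in free energy (low modes after Grimme, 1 atm) above the separated molecules at ωB97M-V/def2-TZVP//B3LYP-D3(BJ)/def2-SVP in the gas phase lies 5.0 kcal/mol under the calculated value.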